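`Fc1ccccc1[C:4]#[N+:2][S-:6].c1csc([CH:8]=[CH2:1])n1>>Fc1ccccc1[C:4]1=[N:2][S:6][C@H:8](c2nccs2)[CH2:1]1`

`Fc1ccccc1[C:4]#[N+:2][S-:6].C[CH:8]=[CH2:1]>>C[C@H:8]1[S:6][N:2]=[C:4](c2ccccc2F)[CH2:1]1`

Read from left to right, both reactions drawn here are of one class: each is a 1,3-dipolar cycloaddition of a nitrile sulfide to an alkene.

One group separates these two drawings: the thiazol-2-yl member has a thiazol-2-yl group on C8 of the alkene, and the methyl member has a methyl group at that position. The thiazol-2-yl group is a thiazole ring bonded through the carbon between its sulfur and its nitrogen. The other alkene carbon, C1, is a plain methylene end in both members.

The partner of the alkene is the same molecule in both reactions, `Fc1ccccc1[C:4]#[N+:2][S-:6]`. It is a nitrile sulfide with a linear chain of C4, N2 and S6. C4 carries a phenyl ring with a fluorine on the ring carbon next to the point of attachment, N2 bears the formal positive charge, and S6 bears the formal negative charge.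

Two bonds form in each reaction: C4-C1 and S6-C8. Neither reaction, as drawn, breaks a bond outright. C4-N2 drops from a triple bond to a double bond, and C1-C8 drops to a single bond.

The varied group sits directly on a reacting atom, C8, the carbon of the new S6-C8 bond. The fluorine-bearing ring sits on C4 at the other end of the reacting atoms and is identical in both members.

Each product is a five-membered ring. Going around it, the ring atoms are C4, N2, S6, C8 and C1, with the double bond between C4 and N2. The thiazol-2-yl member gives `Fc1ccccc1C1=NS[C@H](c2nccs2)C1`, and the methyl member gives `C[C@@H]1CC(c2ccccc2F)=NS1`.

The two barriers have one kind of zero: the separated molecules; gaps of 1.0 kcal/mol or less are left uncalled; the geometries come from the gas phase for both media; all barriers here are electronic energies from one level, B3LYP-D3(BJ)/def2-SVP.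

In the gas phase one finds a barrier of 2.5 kcal/mol for the thiazol-2-yl member and of 5.4 kcal/mol for the methyl member; the gap is 2.9 kcal/mol, and the lower barrier is the thiazol-2-yl member's.

The thiazol-2-yl member's barrier stands at 4.0 kcal/mol and the methyl member's at 7.2 kcal/mol in a conductor-like polarizable continuum model of acetonitrile: the two lie 3.2 kcal/mol apart, and the thiazol-2-yl member has the lower barrier.

The change from the gas phase to the conductor-like model of acetonitrile moves the thiazol-2-yl member's barrier by +1.5 kcal/mol and the methyl member's by +1.8 kcal/mol; with its sign, as the methyl member's barrier less the thiazol-2-yl member's, the gap reads +2.9 kcal/mol and then +3.2 kcal/mol: a move of 0.3 kcal/mol.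

For the 522 pairs counted in this class, which 364 reactions make up, the median size of a barrier's move is 2.9 kcal/mol, that of a gap's move 0.6 kcal/mol; 1.2 kcal/mol or less holds for eight of ten gaps; where the gap is called in the gas phase, in 284 pairs, the order holds in the conductor-like model of acetonitrile in 235, turns in 1 and is too close to call in 48; this pair is one of those counted.

When a further pair of the class is taken up, carry the gap over from the gas phase to the conductor-like model of acetonitrile unchanged and allow 1.2 kcal/mol, which covers eight cases of ten; a barrier by itself moves by 2.9 kcal/mol in the median, at least twice as far as a gap (0.6 kcal/mol); these numbers are on the change of medium alone, not on how true the continuum model is.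

With 0.3 kcal/mol, the move of this pair's gap lies within the 1.2 kcal/mol that eight of ten keep; and the order stands: the lower barrier is the thiazol-2-yl member's in the gas phase and in the conductor-like model of acetonitrile.

How often such an estimate holds was counted on some computed cases of the class; for further cases it may hold less often.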